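We write the step on the board: `CC(=O)/[CH:4]=[N+:1](\C)[CH2-:3].C=CC[CH:2]=[CH2:8]>>C=CC[C@H:2]1[C@H:4](C(C)=O)[N:1](C)[CH2:3][CH2:8]1`. The forecaster thought of the two ends of the three-atom unit at once, and it reasoned that they would behave very differently. The step drawn here, read from left to right, is a 1,3-dipolar cycloaddition of an azomethine ylide to an alkene. Of the two molecules, partner A is `[CH2-:3]/[N+:1](C)=[CH:4]/C(C)=O`, which bears N1, C3 and C4, and partner B is `C=CC[CH:2]=[CH2:8]`, which bears C2 and C8. Two bonds form, C4-C2 and C3-C8. The product as drawn holds a five-membered ring with the nitrogen in it, and the acetyl group and the allyl chain stand on neighbouring ring carbons.

Let us follow that first thought along. The forecaster pictured C3 as a bare methylene end with nothing in its way. It reasoned that the acetyl group on C4 would pull electron density toward oxygen, and it expected that end to be the poorer nucleophile. On partner B the forecaster pictured C8 as a bare terminal methylene and C2 as an inner carbon with the allyl chain. The forecaster reasoned that the bond between the two unsubstituted centres would run ahead. C3-C8 should therefore be the shorter of the two at the transition state, and C4-C2 should be noticeably longer.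

Then came the height of the barrier. The forecaster argued that an alkene with no activating group would be a poor partner. It reasoned that the acetyl group would moderate the ylide too, and it expected both points to raise the barrier even for a strongly downhill step. One bond fairly advanced and the other still long should put the transition state midway along the path in overall bond formation. The forecaster concluded that the transition state would be central.

Now we turn to the calculation. Along the path the bonds change in one stage. The path we follow has an exo transition state, and the carbonyl group on C4 is s-cis. We begin with the geometry at the saddle point, taking the methylene end of the dipole and the alkene terminus. The optimised structure has C3-C8 at 2.25 Å at the transition state. The forecast of 2.20 Å for C3-C8 came out 0.05 Å too short, which counts as a hit. The other new bond comes next, and there the structure has C4-C2 at 2.54 Å. The forecast of 2.50 Å for C4-C2 came out 0.04 Å too short, which counts as a hit. For comparison, the finished ring has C3-C8 at 1.54 Å at the product end of the path and C4-C2 at 1.58 Å.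

Next we want the energies. The setting, unless another is named: electronic energy, ωB97M-V/def2-TZVP//B3LYP-D3(BJ)/def2-SVP, the gas phase, with a barrier measured from the complex of the two partners. Over the whole step the calculation has a -48.4 kcal/mol reaction energy at ωB97M-V/def2-TZVP//B3LYP-D3(BJ)/def2-SVP in the gas phase, in electronic energy, between the minima at the two ends of the path. What does the saddle point ask of each molecule? The bill for shape opens with 8.8 kcal/mol of electronic energy to distort partner A into its transition-state shape at B3LYP-D3(BJ)/def2-SVP in the gas phase. The second entry is 6.5 kcal/mol of electronic energy to distort partner B into its transition-state shape at B3LYP-D3(BJ)/def2-SVP in the gas phase. Against these entries stands an electronic interaction energy of -15.0 kcal/mol between the two distorted partners at the transition state at B3LYP-D3(BJ)/def2-SVP in the gas phase. The climb itself comes out as a barrier of 9.4 kcal/mol at ωB97M-V/def2-TZVP//B3LYP-D3(BJ)/def2-SVP in the gas phase, in electronic energy, above the complex of the two partners. The blind forecast of 18.0 kcal/mol for the barrier in electronic energy above the complex of the two partners at ωB97M-V/def2-TZVP//B3LYP-D3(BJ)/def2-SVP in the gas phase came out 8.6 kcal/mol too high.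

Which way does charge travel as the two molecules meet? For the frontier orbitals, the gap from the HOMO of partner B to the LUMO of partner A at B3LYP-D3(BJ)/def2-SVP, 5.6 eV, is larger than the gap from the HOMO of partner A to the LUMO of partner B at B3LYP-D3(BJ)/def2-SVP, 5.2 eV. The bond orders are of Wiberg's kind, in the IAO basis and the charges are IAO charges, at B3LYP-D3(BJ)/def2-SVP. Partner A has given up 0.06 e of charge at the transition state, and partner B has taken up 0.06 e of charge at the transition state. The methylene end of the dipole shows -0.25 e on C3 at the reactant end of the path and -0.20 e on C3 at the transition state. The end with the acetyl group shows -0.25 e on C4 at the reactant end of the path and -0.18 e on C4 at the transition state.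

That leaves the bonds themselves. At the saddle point we read a bond order of 0.34 for C3-C8 and a bond order of 0.22 for C4-C2. Within the old framework we read a bond order of 1.61 for C2-C8 and a bond order of 1.36 for C3-N1. As for progress, C3-C8 has covered 34% of the way to its product bond order, and C4-C2 has covered 24% of the way to its product bond order. The two forming bonds have made 29% of their change in bond order on average. The calculation adds a synchronicity of 0.81 at the transition state. And where on the path does the saddle point stand? The blind forecast that the transition state would be central does not hold: this is an early transition state.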